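In `N=[C:7]=[CH:6][C:8](=O)[CH3:5]>>[H]/N=[C:7](\[CH:6]=[C:8]=O)[CH3:5]`, C5-C7 is the bond that forms and C5-C8 the bond that breaks. Steps of two public data sets, computed anew, with the same pattern of forming, breaking and order-changing bonds between the same elements make up its class.

The reactant is an open-chain, uncharged ketenimine that carries an acetyl group. Its cumulated chain runs from nitrogen through C7 to C6: the nitrogen bears one hydrogen and is double-bonded to C7, and C7 is double-bonded to C6. C7 has these two neighbours alone and bears neither a hydrogen nor a carbon substituent. C6 bears one hydrogen and is singly bonded to C8, the carbonyl carbon of the acetyl group. C8 holds the oxygen by a double bond and holds C5, the carbon of a methyl group, by a single bond. C5 keeps its three hydrogens in this step, and the methyl group passes whole from C8 to C7, with C6 standing between these two carbons on both sides of the reaction. Within the chain, C6-C7 drops to a single bond and C8-C6 rises to a double bond. The nitrogen stays double-bonded to C7 and keeps its hydrogen, the oxygen stays double-bonded to C8, and the hydrogen on C6 stays in place. At the saddle point, the reacting atoms C5, C6, C7 and C8 form a ring of four atoms. The product is an open-chain ketene: C7 is now an imine carbon that bears the methyl group, and C8 now has C6 and the oxygen as its two neighbours.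

Gas phase, electronic energies, barriers from the minimum at the reactant end of the path; the geometries come from B3LYP-D3(BJ)/def2-SVP. This step's barrier reads 65.2 kcal/mol at M06-2X/def2-TZVP and 64.4 kcal/mol at ωB97M-V/def2-TZVP, a move by -0.8 kcal/mol. In its class, 808 steps computed alike, the same change comes to +0.4 kcal/mol in the median and to between -1.1 kcal/mol and +2.2 kcal/mol in eight of ten: this step lies inside that span. Between M06-2X/def2-TZVP and ωB97M-V/def2-TZVP the class's median move is small, +0.4 kcal/mol: on a next step of this class computed alike it is the allowance that counts: 1.8 kcal/mol around the barrier at M06-2X/def2-TZVP with the median added, as in eight of ten or more of these steps. For this step the sum is 65.6 kcal/mol and the barrier at ωB97M-V/def2-TZVP 64.4 kcal/mol: 1.2 kcal/mol apart, within the allowance; taken as it is, the barrier at M06-2X/def2-TZVP misses that at ωB97M-V/def2-TZVP by 0.8 kcal/mol; this step is one of the 808 steps counted.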